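`C[C:8](=O)[O:3]/[C:5](C)=[CH:2]\[C:1](C1CCC1)=[O:6]`

O6-C8 has to be made and O3-C8 has to be broken in `C[C:8](=O)[O:3]/[C:5](C)=[CH:2]\[C:1](C1CCC1)=[O:6]>>C[C:8](=O)[O:6]/[C:1](C1CCC1)=[CH:2]\[C:5](C)=[O:3]`: which further bonds change between the labelled atoms, and how high is the barrier of this step?

As drawn, from left to right, this step is a 1,5-shift of an acyl group between the two oxygens of an enol ester of a 1,3-dicarbonyl compound.

The reactant is `C[C:8](=O)[O:3]/[C:5](C)=[CH:2]\[C:1](=[O:6])C1CCC1`. Its acetyl group has C8 as the carbonyl carbon, and C8 carries a methyl group and a doubly bonded, unlabelled oxygen. Through O3 this group is attached to C5. C5 carries a methyl group and is doubly bonded to C2, which bears one hydrogen. C2 is singly bonded to C1, the carbon of a ketone: C1 is doubly bonded to O6 and carries a cyclobutyl group, a ring of four carbons attached through one ring carbon. The C2-C5 double bond is drawn with O3 and C1 on the same side. The chain O3, C5, C2, C1, O6 has an oxygen at each end.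

O6, the ketone oxygen, receives the acetyl group at C8, and O3 gives it up. The acetyl group keeps its methyl group and its unlabelled oxygen. Four bonds of the chain change order in the same step. C1-C2 rises to a double bond, and C5-O3 rises to a double bond. O6-C1 drops to a single bond, and C2-C5 drops to a single bond.

The product is `C[C:5](=[O:3])/[CH:2]=[C:1](\[O:6][C:8](C)=O)C1CCC1`. O6 now bears the acetyl group and links it to C1, which keeps the cyclobutyl group. C5 is now the carbonyl carbon of a methyl ketone, with O3 as its oxygen. The new C1-C2 double bond is drawn with O6 and C5 on the same side.

Both barriers count from the reactant at its lowest located minimum, at B3LYP-D3(BJ)/def2-SVP in the gas phase, with geometries and harmonic frequencies of that level; in this class one molecule passes through the saddle point. Added here is the change in zero-point energy, the energy that a molecule's vibrations keep even at absolute zero. A correction of -0.4 kcal/mol leads from 12.1 kcal/mol in electronic energy to 11.7 kcal/mol with zero-point energy. Over 213 counted reactions of the class: a median of -0.5 kcal/mol, -0.9 kcal/mol to -0.3 kcal/mol for four in five. A margin of 0.4 kcal/mol around the electronic barrier less 0.5 kcal/mol took in at least four in five of these reactions: keep it for a further reaction. Here: 11.6 kcal/mol with the median correction, 11.7 kcal/mol by the calculation: 0.1 kcal/mol apart, inside the margin.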